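`C[C:6](C)=[S+:2][O-:9].C[C:7]#[CH:5]>>C[C:6]1(C)[S:2][O:9][C:7](C)=[CH:5]1`

`C[C:6](C)=[S+:2][O-:9].Fc1cc(F)cc([C:7]#[CH:5])c1>>C[C:6]1(C)[S:2][O:9][C:7](c2cc(F)cc(F)c2)=[CH:5]1`

The pair shown is made of two reactions of a single class: from left to right as drawn, a 1,3-dipolar cycloaddition of a sulfine (a thiocarbonyl oxide) to an alkyne each time.

One swap separates the two drawings: the group on C7 is a methyl group in the methyl member and a 3,5-difluorophenyl group in the 3,5-difluorophenyl member. Left-hand side, both members: two separate molecules. One is the sulfine, with two methyl groups on C6, C6 double-bonded to S2, and S2 bonded to O9; S2 carries a formal plus charge and O9 a formal minus charge. The other is an alkyne, C7 triple-bonded to C5, with a hydrogen on C5. Right-hand side, both members: one molecule, a five-membered ring running C6, S2, O9, C7, C5. Two bonds form: C6-C5 and O9-C7. C6-S2 drops to a single bond. C5-C7 is triple on the left-hand side and double on the right-hand side. The formal charges on S2 and O9 are gone. The changed group is bonded directly to C7 on both sides, so it sits on an atom whose bonds change. On the left-hand side that atom is an alkyne carbon; on the right-hand side it is a ring carbon, bonded to O9 and double-bonded to C5. The two fluorines of the 3,5-difluorophenyl member lie further off, on the phenyl ring.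

The same structures, those optimised in the gas phase, are used in both media; lower means more negative or less positive, and a lower member is named only where the two differ by more than 1.0 kcal/mol; what is compared throughout is the electronic reaction energy at B3LYP-D3(BJ)/def2-SVP; a reaction energy is, for both members, the difference between the separate, relaxed molecules of the two sides, left-hand side subtracted from right-hand side.

The methyl member has a reaction energy of -59.7 kcal/mol in the gas phase, the 3,5-difluorophenyl member one of -60.4 kcal/mol; the two differ by 0.7 kcal/mol: too close to call.

In a conductor-like polarizable continuum model of acetonitrile the methyl member shows a reaction energy of -54.2 kcal/mol, the 3,5-difluorophenyl member one of -55.5 kcal/mol; the difference comes to 1.3 kcal/mol, and the lower value belongs to the 3,5-difluorophenyl member.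

The difference, the 3,5-difluorophenyl member's reaction energy less the methyl member's, is itself a reaction energy: that of a formal exchange, the 3,5-difluorophenyl member's reaction run forwards and the methyl member's run backwards.

The step from the gas phase to the conductor-like model of acetonitrile changes the reaction energy of the methyl member by +5.5 kcal/mol and that of the 3,5-difluorophenyl member by +4.9 kcal/mol; with its sign, the difference is -0.7 kcal/mol before and -1.3 kcal/mol after the change, 0.6 kcal/mol apart.

Within the class (566 counted pairs from 461 reactions), a pair's difference changes by a median of 0.5 kcal/mol, against 4.7 kcal/mol for a reaction energy alone, both as sizes; in eight pairs out of ten the change is 1.0 kcal/mol or less; 435 pairs can be ranked in the gas phase, and in the conductor-like model of acetonitrile the ranking is unchanged in 411, reversed in 1 and lost, as too close, in 23; this pair was itself counted.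

On a further pair from this class, estimate the difference in the conductor-like model of acetonitrile by the one in the gas phase; eight times out of ten the two lie within 1.0 kcal/mol; the lower member stays the lower in 411 of 435 pairs that can be ranked; one reaction energy alone shifts by 4.7 kcal/mol in the median, at least double the 0.5 kcal/mol of a difference; what is measured is the change of medium, not the error of the continuum model.

This pair: a change of 0.6 kcal/mol in the difference, within the 1.0 kcal/mol that covers eight pairs in ten; the call is too close in the gas phase; in the conductor-like model of acetonitrile the lower reaction energy belongs to the 3,5-difluorophenyl member.

How often such an estimate holds was counted on some computed cases of the class; for further cases it may hold less often.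

A basis as small as def2-SVP describes oxidised sulfur poorly. With the geometries unchanged, a better level, ωB97M-V/def2-TZVP, gives gas-phase reaction energies of -48.9 kcal/mol for the methyl member and -49.1 kcal/mol for the 3,5-difluorophenyl member.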